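`CC(C)(C)[C:6](=O)[O:5]/[CH:4]=[CH:2]\[C:3](C)=[O:1]>>CC(C)(C)[C:6](=O)[O:1]/[C:3](C)=[CH:2]\[CH:4]=[O:5]`

`C[C:3](=[O:1])/[CH:2]=[CH:4]\[O:5][CH:6]=O>>C/[C:3]([O:1][CH:6]=O)=[CH:2]/[CH:4]=[O:5]`

Taken from left to right as drawn, the one reaction is a 1,5-shift of an acyl group between the two oxygens of an enol ester of a 1,3-dicarbonyl compound and so is the other.

The tert-butyl member and the hydrogen member differ at one position: C6 carries a tert-butyl group in the tert-butyl member and a hydrogen atom in the hydrogen member. On the left-hand side of each reaction stands an enol ester: the carbonyl carbon C6 is bonded to O5, O5 to the alkene carbon C4, C4 by a double bond to C2, and C2 to C3, the carbonyl carbon of a methyl ketone, whose oxygen is O1. On the right-hand side stands another enol ester: C6 is bonded to O1, O1 to the alkene carbon C3, which bears the methyl group, C3 by a double bond to C2, and C2 to C4, now an aldehyde carbon, whose oxygen is O5. The drawing is the same for both reactions at these atoms. O1-C6 forms and O5-C6 breaks. C3-C2 and C4-O5 each rise to a double bond, and O1-C3 and C2-C4 each drop to a single bond. In both members and on both sides, the varied group sits on C6, an atom whose bonds change.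

Gas phase and electronic energy are common to the four reaction energies; the same structures, those optimised at B3LYP-D3(BJ)/def2-SVP, are used at both levels; either member's reaction energy is a difference between the reactant and the product, each at its lowest located minimum: right-hand side less left-hand side; reaction energies are ranked with their signs, the more negative being the lower, and not ranked at 1.0 kcal/mol or less apart.

The tert-butyl member has a reaction energy of 4.0 kcal/mol at B3LYP/def2-SVP, the hydrogen member one of 2.9 kcal/mol; the hydrogen member's reaction energy is the lower of the two, by 1.1 kcal/mol.

The reaction energies at B3LYP-D3(BJ)/def2-SVP are 1.9 kcal/mol (the tert-butyl member) and 2.7 kcal/mol (the hydrogen member): a difference of 0.8 kcal/mol, too close to call.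

Run the hydrogen member's reaction forwards and the tert-butyl member's backwards, on paper: the energy of that exchange is the hydrogen member's reaction energy less the tert-butyl member's.

The step from B3LYP/def2-SVP to B3LYP-D3(BJ)/def2-SVP changes the reaction energy of the tert-butyl member by -2.1 kcal/mol and that of the hydrogen member by -0.2 kcal/mol; that takes the difference from -1.1 kcal/mol to +0.8 kcal/mol: a change of 1.9 kcal/mol.

The count for this class covers 311 pairs built from 235 reactions: by size, reaction energies shift by 0.6 kcal/mol in the median and differences change by 0.3 kcal/mol; eight in ten differences change by no more than 1.0 kcal/mol; ranking is possible at B3LYP/def2-SVP for 104 pairs: at B3LYP-D3(BJ)/def2-SVP the ranking comes out the same in 61, opposite in 2, too close to call in 41; that count includes this pair.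

Looking ahead to the next pair of this class, the difference at B3LYP/def2-SVP is kept as the estimate at B3LYP-D3(BJ)/def2-SVP, with 1.0 kcal/mol either way covering eight cases out of ten; in 61 of the 104 ranked pairs the lower member stays the same; for a single reaction energy the median shift is 0.6 kcal/mol, two times the difference's 0.3 kcal/mol or more; the 1.0 kcal/mol reflects how the differences scatter, not how accurate either level is.

This pair: a change of 1.9 kcal/mol in the difference, outside the 1.0 kcal/mol that covers eight pairs in ten; the ranking that can be given at B3LYP/def2-SVP, with the hydrogen member lower, is too close to call at B3LYP-D3(BJ)/def2-SVP.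

How often such an estimate holds was counted on some computed cases of the class; for further cases it may hold less often.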